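Study notes, to reread before touching this step again. Start at the reactant end, where every bond stands as drawn and the two reactants are drawn as separate molecules. Labelled, the step is `C=CC[N+:3](=[CH2:4])[O-:5].COC(OC)[CH:2]=[CH2:6]>>C=CC[N:3]1[CH2:4][CH2:6][C@@H:2](C(OC)OC)[O:5]1`. As drawn, from left to right, this step is a 1,3-dipolar cycloaddition of a nitrone to an alkene.

Go through the left partner, `C=CC[N+:3](=[CH2:4])[O-:5]`. N3 carries the formal positive charge and O5 the formal negative charge. N3 is double-bonded to C4, a methylene carbon, single-bonded to O5, and also carries an allyl chain. Now the other partner, `COC(OC)[CH:2]=[CH2:6]`. C2 and C6 share the double bond. C6 is the methylene end; C2 holds one hydrogen and the dimethoxymethyl group, a carbon bearing two methoxy groups.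

Then the right-hand side, `C=CC[N:3]1[CH2:4][CH2:6][C@@H:2](C(OC)OC)[O:5]1`. Count round the ring: N3, C4, C6, C2, O5 and back to N3, a ring of five atoms. As drawn, N3 and O5 carry no formal charge there. Two bonds form, C4-C6 and O5-C2. C4-N3 drops to a single bond, and C6-C2 drops to a single bond. The allyl chain stays on N3, and the dimethoxymethyl group stays on C2, which is a stereocentre in the drawn product. The transition state on this path is the endo one, its reacting atoms forming a ring of five.

Two conventions for everything below. Here the level is B3LYP-D3(BJ)/def2-SVP in the gas phase, energies are told in electronic energy and a barrier is measured from the complex of the two partners, save where something else is named. Also, the charges are IAO charges and the bond orders are of Wiberg's kind, in the IAO basis.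

Take the atoms C4, C6, O5 and C2 on the climb: At 24% of the stretch of the path in which the bonds change, the electronic energy at B3LYP-D3(BJ)/def2-SVP in the gas phase is 7.1 kcal/mol above the complex of the two partners, with C4-C6 at 2.51 Å (bond order 0.13), O5-C2 at 2.39 Å (0.12).

Where does the transition state lie? The transition state is reached at 50% of the stretch of the path in which the bonds change. And how far have the bond changes come by then? Judged by how far the bond changes have come at the transition state, 38% on average (under 40% early, over 60% late), the transition state is early; the per cent of the stretch says where it lies on the way, which is another measure. How high is that saddle point? The computed climb to it is a 12.1 kcal/mol barrier at B3LYP-D3(BJ)/def2-SVP in the gas phase, in electronic energy, above the complex of the two partners. Beside it stands a 15.8 kcal/mol barrier at ωB97M-V/def2-TZVP//B3LYP-D3(BJ)/def2-SVP in the gas phase, in electronic energy, above the complex of the two partners. Along the path the bonds change in one stage.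

On the other side of the transition state, C4-C6 and O5-C2 are again the bonds to read: at 76% of the stretch of the path in which the bonds change, the electronic energy at B3LYP-D3(BJ)/def2-SVP in the gas phase is 0.6 kcal/mol above the complex of the two partners, with C4-C6 at 1.78 Å (bond order 0.82), O5-C2 at 1.91 Å (0.63).

Worth noting: the point at 76% of that stretch is not the path's end: its energy stands 26.5 kcal/mol above the minimum at the product end of the path. The calculation gives a reaction energy of -25.9 kcal/mol at B3LYP-D3(BJ)/def2-SVP in the gas phase, in electronic energy, between the minima at the two ends of the path.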